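The forecaster's first thought on seeing `[H]/N=[CH:4]\[NH:6][CH:1]=O` on the board would be that this molecule has to fragment, and that the geometry for doing so should be a cramped one. Let us put the drawing next to that thought. In the reactant, N6 sits between C1 of the formyl group and C4, and C4 carries H4. On the product side we have `O=[CH2:1]` and `N=[C:4]=[NH:6]`, two separate molecules. So C1-H4 forms, C4-H4 breaks and N6-C1 breaks, and the reacting atoms C1, N6, C4 and H4 form a ring of four atoms at the transition state.

Now the reasoning toward a barrier. The forecaster argued that the hydrogen would have to leave a carbon that gives it up neither as a proton nor as a hydride. It reasoned that an amide-type bond, stabilised by conjugation, would have to be sacrificed as well. The forecaster concluded that both points should push the barrier up, and that a four-centre elimination of this sort should come out costly.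

On the geometry, the forecaster pictured N6-C1 as largely cleaved at the saddle point, with a formyl-like fragment that would pull H4 off C4. It expected C4-H4 to be stretched considerably beyond a normal bond to hydrogen. It expected C1-H4 to be still longer than a normal bond to hydrogen as well. The forecaster reasoned that a step costing energy, with its heavy-atom bond strongly cleaved, should have a transition state that looks like the products, and it guessed late.

The RGD1 data set gives the saddle point and the energies: electronic energies at B3LYP-D3/TZVP in the gas phase, each side as the set optimised it, each molecule on its own. Ours, on the set's geometries, are the bond orders (Wiberg, IAO basis) and the IAO charges, at B3LYP-D3(BJ)/def2-SVP. The set assigned the saddle point to this reaction with a trained classifier, and it reports no path followed from it at a DFT level.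

We begin with the hydrogen, which sits between two carbons in that ring of four. The optimised saddle point has a C1-H4 distance of 1.32 Å at the transition state. For this new bond, the forecast of 1.40 Å for C1-H4 was 0.08 Å too long, which counts as a hit. On the other side of the hydrogen we find a C4-H4 distance of 1.59 Å. The forecast of 1.45 Å for C4-H4 was 0.14 Å too short, which counts as a hit. Setting the two contacts side by side, C1-H4 at the transition state, 1.32 Å, is shorter than C4-H4, 1.59 Å.

The third bond in the ring is the one from nitrogen to the formyl carbon, and the structure shows an N6-C1 distance of 1.69 Å at the transition state. In bond orders, the bond order of N6-C1 at the transition state, 0.61, is larger than that of C4-H4, 0.28. The bond between N6 and C4 is drawn single in the reactant and double in the product, and we get N6-C4 with a bond order of 1.48 at the transition state.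

How far has each bond come at the saddle point? For the two bonds to hydrogen, C1-H4 stands at 59% of its change in bond order, and C4-H4 stands at 70% of its change in bond order. For the nitrogen-carbon bond, N6-C1 stands at 47% of its change in bond order. Its cleavage is less advanced than the forecaster pictured. Over the set, on average the three forming and breaking bonds stand at 59% of their change in bond order, and this goes with a synchronicity of 0.90 at the transition state. As to the look of the saddle point, the blind forecast that the transition state would be late does not hold: the transition state is central.

That leaves the energies. The fragmentation has a reaction energy that comes to 32.0 kcal/mol. For the way back, the calculation gives a reverse barrier above the separate products that comes to 45.7 kcal/mol. In the forward direction we have a barrier above the reactant that comes to 77.6 kcal/mol. Against that number, the blind forecast of 85.0 kcal/mol for the barrier was 7.4 kcal/mol too high.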